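Question: for the step `CC(=O)N(C)[C@@]1(C)C[C@:9]2(C)[N:8]=[N:2][C@H:1]1[N:5]=[N:4]2>>CC(=O)N(C)[C@@]1(C)C[C:9](C)=[N:8][N:2]=[CH:1]1.[N:5]#[N:4]`, how high is the barrier, where does the transition state lie, and how do the two breaking bonds share the path?

C9 carries a methyl group and is joined to the ring methylene, N8 and N4. C1 carries a hydrogen and is joined to N2, N5 and the ring carbon that bears a methyl group and an amide nitrogen with acetyl and methyl groups. N4 and N5, joined by a double bond, bridge C9 and C1. N2 and N8 are joined by a second double bond. C9-N4 and N5-C1 break, and N4 and N5 leave as dinitrogen. C9-N8 rises to a double bond. C1-N2 rises to a double bond. N2-N8 drops to a single bond, and N4-N5 rises to a triple bond.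

The step drawn here, read from left to right, is a retro-Diels-Alder loss of dinitrogen from the bicyclic adduct of an azine and an alkene.

The forecaster expected an early transition state because a very stable small molecule would form and the ring would gain conjugation. The forecaster reasoned that the barrier should be low because the bridge nitrogens would need little rehybridization and N2 and N8 would support the developing double bonds at C1 and C9. The forecaster reasoned that fully substituted C9 would stabilise developing positive or radical character better than C1. C9-N4 should therefore run ahead of N5-C1. Even so, the forecaster expected a single concerted stage with one transition state and no intermediate.

The level is B3LYP-D3(BJ)/def2-SVP in the gas phase and the energies are given in electronic energy, unless something else is named; a barrier is counted from the minimum at the reactant end of the path. By bond order is meant the Wiberg bond order in the IAO basis, by charge the IAO charge.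

Watch C9-N4 and N5-C1: at 26% of the stretch of the path in which the bonds change the electronic energy at B3LYP-D3(BJ)/def2-SVP in the gas phase is 9.6 kcal/mol above the minimum at the reactant end of the path, with C9-N4 at 1.80 Å (bond order 0.59), N5-C1 at 1.75 Å (0.64).

Where does the transition state lie? The transition state comes at 30% of the stretch of the path in which the bonds change. The blind forecast that the transition state would be early does not hold: judged by how far the bond changes have come, the transition state is central.

How high is that point? The computed path carries a 10.0 kcal/mol barrier in electronic energy above the minimum at the reactant end of the path at B3LYP-D3(BJ)/def2-SVP in the gas phase. Beside it stands a 12.6 kcal/mol barrier in electronic energy above the minimum at the reactant end of the path at ωB97M-V/def2-TZVP//B3LYP-D3(BJ)/def2-SVP in the gas phase. The blind forecast of 12.0 kcal/mol for the barrier in electronic energy above the minimum at the reactant end of the path at B3LYP-D3(BJ)/def2-SVP in the gas phase lies 2.0 kcal/mol over the calculated value and counts as a hit.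

Do the two carbon-nitrogen bonds break one after the other or in the same motion? The blind forecast that C9-N4 would change before N5-C1 along the path does not hold: along the path C9-N4 and N5-C1 change together. C9-N4 and N5-C1 are about equally far along at the transition state. C9-N4 reaches half of its change at 34% of the stretch of the path in which the bonds change, and N5-C1 reaches half of its change at 36% of that stretch.

As to the shape of the path, the blind forecast that the path would run in one stage holds: the path runs in one stage.

Now for C9-N4 and N5-C1 again: at 76% of the stretch of the path in which the bonds change the electronic energy at B3LYP-D3(BJ)/def2-SVP in the gas phase is 10.1 kcal/mol below the minimum at the reactant end of the path, with C9-N4 at 2.29 Å (bond order 0.10), N5-C1 at 2.26 Å (0.11).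

The point at 76% of that stretch is not the path's end: its energy stands 23.1 kcal/mol above the minimum at the product end of the path. The calculation gives a reaction energy in electronic energy between the minima at the two ends of the path at B3LYP-D3(BJ)/def2-SVP in the gas phase that comes to -33.2 kcal/mol.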